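`CO[C:1]1=[CH:2][C:7](=O)[C@H:4]1c1ccoc1`

Note to self: read this one from the atoms outward.

The reactant has a four-membered ring. Going round it: C1, C2, C7, C4, and back to C1. C1 carries a methoxy group and is drawn double to C2, which holds one hydrogen. C7, next along, is a carbonyl carbon with its oxygen outside the ring. C4 holds one hydrogen and a furan ring, and it is a stereocentre bonded to both C7 and C1. So the carbonyl group and the furan ring stand on neighbouring ring atoms, and the methoxy group stands on the other neighbour of C4.

The reaction as drawn is `CO[C:1]1=[CH:2][C:7](=O)[C@H:4]1c1ccoc1>>CO/[C:1]([CH:2]=[C:7]=O)=[CH:4]/c1ccoc1`.

As drawn, from left to right, this step is an electrocyclic ring opening of a cyclobutenone to a vinylketene.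

Now the two sides against each other. C7-C4 breaks and opens the ring. C7-C2 rises to a double bond, C1-C4 rises to a double bond, and C2-C1 drops to a single bond. C7 then has double bonds to C2 and to its oxygen, and the methoxy group stays on C1.

How high is the saddle point of this opening? When somebody quotes "the barrier" for it, which number do they mean, and how far apart do the candidates lie? And where does the step end?

First the convention: here the level is ωB97M-V/def2-TZVP//B3LYP-D3(BJ)/def2-SVP in the gas phase, energies are told in electronic energy and a barrier is measured from the minimum at the reactant end of the path, save where something else is named. The bare figure for the opening is a barrier of 27.9 kcal/mol at ωB97M-V/def2-TZVP//B3LYP-D3(BJ)/def2-SVP in the gas phase, in electronic energy, above the minimum at the reactant end of the path. The zero-point correction turns that into a barrier of 26.2 kcal/mol at ωB97M-V/def2-TZVP//B3LYP-D3(BJ)/def2-SVP in the gas phase, in electronic energy with zero-point energy, above the minimum at the reactant end of the path. Next along the line of kinds comes a barrier of 26.2 kcal/mol at ωB97M-V/def2-TZVP//B3LYP-D3(BJ)/def2-SVP in the gas phase, in enthalpy, above the minimum at the reactant end of the path. The free-energy figure to note is a barrier of 26.3 kcal/mol at ωB97M-V/def2-TZVP//B3LYP-D3(BJ)/def2-SVP in the gas phase, in free energy (harmonic, 1 atm), above the minimum at the reactant end of the path.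

The treatment of low modes after Grimme gives each vibration an entropy between that of a harmonic oscillator and that of a free rotor, closer to the rotor the softer the vibration, while zero-point energy and enthalpy stay harmonic. With that treatment the opening stands at a barrier of 26.2 kcal/mol at ωB97M-V/def2-TZVP//B3LYP-D3(BJ)/def2-SVP in the gas phase, in free energy (low modes after Grimme, 1 atm), above the minimum at the reactant end of the path.

The standard state is the remaining switch, and the harmonic treatment there comes to a barrier of 26.3 kcal/mol at ωB97M-V/def2-TZVP//B3LYP-D3(BJ)/def2-SVP in the gas phase, in free energy (harmonic, 1 M), above the minimum at the reactant end of the path. The Grimme treatment with that switch gives a barrier of 26.2 kcal/mol at ωB97M-V/def2-TZVP//B3LYP-D3(BJ)/def2-SVP in the gas phase, in free energy (low modes after Grimme, 1 M), above the minimum at the reactant end of the path.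

The step has a reaction energy of 6.5 kcal/mol at ωB97M-V/def2-TZVP//B3LYP-D3(BJ)/def2-SVP in the gas phase, in electronic energy, between the minima at the two ends of the path. The opening carries a reaction energy of 3.3 kcal/mol at B3LYP-D3(BJ)/def2-SVP in the gas phase, in electronic energy, between the minima at the two ends of the path.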